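`O=[C:7]([N:2]=[N+:3]=[N-:5])[CH2:9]COc1ccccc1>>[N:5]#[N:3].O=[C:7]=[N:2][CH2:9]COc1ccccc1`

`COC(=O)OC[CH2:9][C:7](=O)[N:2]=[N+:3]=[N-:5]>>COC(=O)OC[CH2:9][N:2]=[C:7]=O.[N:3]#[N:5]`

One class holds both reactions shown: taken from left to right as drawn, either one is a Curtius rearrangement.

In the phenoxy member and in the methoxycarbonyloxy member alike, one acyl azide stands on the left-hand side, with the carbonyl carbon C7 bonded to the methylene carbon C9 and to N2, the end of the azide chain N2, N3, N5. The right-hand side has two molecules: dinitrogen, made up of N3 and N5, and an isocyanate, in which N2 links C9 to C7. The right-hand side has one new bond, C9-N2, which forms. Two bonds are gone: C9-C7 breaks and N2-N3 breaks. C7-N2 rises to a double bond, and N3-N5 is a triple bond on the right-hand side. The one changed group is the substituent on the unlabelled methylene carbon bonded to C9: the phenoxy group in the phenoxy member, the methoxycarbonyloxy group in the methoxycarbonyloxy member. On the left-hand side it stands further off from the reacting atoms, with that methylene carbon between its oxygen and C9, and C7 one bond beyond C9. On the right-hand side the same methylene carbon separates it from C9, with N2 and C7 beyond C9, and the dinitrogen carries no part of it.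

A reaction energy is, for both members, the difference between the separate, relaxed molecules of the two sides, left-hand side subtracted from right-hand side; two reaction energies within 1.0 kcal/mol of each other are too close to call; otherwise the more negative one is named as the lower; the reaction energies compared are electronic ones, from the single level B3LYP-D3(BJ)/def2-SVP; structures are not part of the comparison: reactants and products are the gas-phase ones in both media.

For the reaction energy in the gas phase the calculation returns -45.3 kcal/mol for the phenoxy member and -43.3 kcal/mol for the methoxycarbonyloxy member; the phenoxy member's reaction energy is the lower of the two, by 2.0 kcal/mol.

The phenoxy member's reaction energy in a conductor-like polarizable continuum model of acetonitrile amounts to -44.3 kcal/mol, the methoxycarbonyloxy member's to -43.3 kcal/mol: too close to call, the difference being 1.0 kcal/mol.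

Subtracting the phenoxy member's reaction energy from the methoxycarbonyloxy member's gives the energy of a formal exchange: the methoxycarbonyloxy member's reaction forwards, the phenoxy member's backwards.

Between the gas phase and the conductor-like model of acetonitrile the shifts in reaction energy are +1.0 kcal/mol for the phenoxy member, 0.0 kcal/mol for the methoxycarbonyloxy member; the difference reads +2.0 kcal/mol in the gas phase and +1.0 kcal/mol in the conductor-like model of acetonitrile and so changes by 1.0 kcal/mol.

Within the class (297 counted pairs from 203 reactions), signs aside, the median is 0.6 kcal/mol for a reaction energy's shift and 0.4 kcal/mol for a difference's change, and 0.9 kcal/mol bounds the change in eight pairs out of ten; a lower member is named in the gas phase in 148 pairs; in the conductor-like model of acetonitrile that member stays lower in 124, gives way in none, and the call is too close in 24; this pair is part of that count.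

In the case of one more pair from this class, estimate the difference in the conductor-like model of acetonitrile by the one in the gas phase; eight times out of ten the two lie within 0.9 kcal/mol; in 124 of the 148 ranked pairs the lower member stays the same; one reaction energy alone shifts by 0.6 kcal/mol in the median, more than the 0.4 kcal/mol of a difference but short of double; the counts compare one setting with the other and give no verdict on the continuum model.

Carried over unchanged, this pair's difference would be off by 1.0 kcal/mol, outside the 0.9 kcal/mol allowed; the phenoxy member lies lower in the gas phase, while in the conductor-like model of acetonitrile no lower member can be named.

How often such an estimate holds was counted on some computed cases of the class; for further cases it may hold less often.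

On the same geometries the more reliable ωB97M-V/def2-TZVP gives gas-phase reaction energies of -54.4 kcal/mol for the phenoxy member and -52.3 kcal/mol for the methoxycarbonyloxy member.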